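In `CC(C)/[CH:9]=[S+:3]/[O-:6].CNC(=O)[CH:7]=[CH2:5]>>CNC(=O)[C@@H:7]1[C@@H:9](C(C)C)[S:3][O:6][CH2:5]1`, two bonds have to be made, C9-C7 and O6-C5, and none has to be broken outright. As drawn, from left to right, this step is a 1,3-dipolar cycloaddition of a sulfine (a thiocarbonyl oxide) to an alkene. The sulfine is `CC(C)/[CH:9]=[S+:3]/[O-:6]`, and its reacting unit is the chain C9, S3, O6. C9 bears one hydrogen and an isopropyl group and is joined by a double bond to S3. S3 carries the formal positive charge, and O6, singly bonded to S3, carries the formal negative charge. The alkene `[CH2:5]=[CH:7]C(=O)NC` is an acrylamide with a methyl group on the amide nitrogen. Its double bond joins C7 and C5: C5 is a terminal methylene carbon with two hydrogens, and C7 bears one hydrogen and the carbonyl carbon of the amide group. The new bonds pair the ends of the two molecules in one particular way: C9, the carbon of the sulfine, bonds to C7, the alkene carbon that bears the amide group, and O6 bonds to the methylene carbon C5. C9-S3 drops to a single bond, and C7-C5 drops to a single bond. S3-O6 is drawn as a single bond on both sides of the arrow. At the saddle point the reacting atoms form a ring of five atoms, in an exo transition state with the amide carbonyl group s-trans to the C7-C5 double bond. The product `CNC(=O)[C@H:7]1[CH2:5][O:6][S:3][C@@H:9]1C(C)C` is a neutral five-membered ring with the sequence C9, S3, O6, C5, C7, and the formal charges are gone. C9 and C7 are now stereocentres, C9 with its isopropyl group and C7 with the amide group. On geometries from B3LYP-D3(BJ)/def2-SVP throughout: electronic energies in the gas phase, with barriers from the separated molecules. This step's barrier is 15.7 kcal/mol at B3LYP/def2-SVP and 5.4 kcal/mol at B3LYP-D3(BJ)/def2-SVP: it moves by -10.3 kcal/mol. The 423 steps of its class computed alike show -10.3 kcal/mol in the median for that change, eight of ten between -12.4 kcal/mol and -8.1 kcal/mol: this step lies inside that span. What to allow for on a next step of this class computed alike: 2.2 kcal/mol around the barrier at B3LYP/def2-SVP with the class's median added, as in eight of ten or more of these steps. For this step too the sum came within the allowance: 5.4 kcal/mol, 0.0 kcal/mol from its barrier at B3LYP-D3(BJ)/def2-SVP. A basis as small as def2-SVP describes oxidised sulfur poorly. On the same geometries the more reliable ωB97M-V/def2-TZVP gives this step a barrier of 17.3 kcal/mol.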